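Question: for the step `C=[C:3]([N:4]=[C:1](C)C)[OH:9]>>C=[C:3]=[N:4][C:1](C)(C)[OH:9]`, how high is the barrier, how long are the two carbon-oxygen contacts at the saddle point, and where along the path does the saddle point lie?

The forecaster thought at once of a shift of the hydroxyl group across the nitrogen. As drawn, the reactant `C=[C:3]([OH:9])[N:4]=[C:1](C)C` carries the hydroxyl group on C3, and C3 is joined through N4 to C1, which bears two methyl groups. In the product `C=[C:3]=[N:4][C:1](C)(C)[OH:9]` the oxygen sits on C1. C1-O9 forms and C3-O9 breaks. C1-N4 drops to a single bond and C3-N4 rises to a double bond. The reacting atoms C3, N4, C1 and O9 close a ring of four atoms at the transition state.

The forecaster reasoned that O9 would bridge the two carbons with both carbon-oxygen bonds partial. It reasoned that so small a ring, with no good way to spread charge, should make the migration thermally unfavourable. An oxygen lone pair was expected to help the overlap to some degree. The forecaster argued that the small ring should push the barrier upward, and that the lost conjugation between the enol oxygen, the carbon-carbon double bond and the imine should push it the same way. On the energy balance, the forecaster judged that a conjugated reactant would go over into a cumulated product and that the step should therefore cost energy. The two methyl groups on C1 were expected to support the developing tetrahedral centre, but the forecaster thought that this would not reverse the balance. The forecaster concluded that such a step should place the saddle point toward the product. The forming bond should then be fairly short already and the breaking bond noticeably stretched. The forecaster pictured the two lengths as close to each other, and it expected the forming bond to be a little the shorter.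

Now the geometry of the optimised saddle point, which is identified by a single imaginary frequency of 462i cm-1. The new contact to oxygen appears as C1-O9 measuring 1.72 Å at the transition state, against C1-O9 measuring 1.41 Å at the product end of the path. For this forming bond, the blind forecast of 1.88 Å for C1-O9 at the transition state is 0.16 Å longer than the calculated value. The old contact appears as C3-O9 measuring 1.63 Å, against C3-O9 measuring 1.37 Å at the reactant end of the path. The blind forecast of 1.95 Å for C3-O9 at the transition state is 0.32 Å longer than the calculated value. Set side by side, C1-O9 at the transition state, 1.72 Å, is longer than C3-O9, 1.63 Å. The forecaster's guess that the forming bond would be a little the shorter does not hold.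

The imaginary mode tells how the two stretches share the motion: of the stretching of the two forming and breaking bonds in the imaginary mode, C1-O9 makes up 53%, and of the stretching of the two forming and breaking bonds in the imaginary mode, C3-O9 makes up 47%.

The next question is how far the bonding has changed at this point. A convention is needed here: the charges are IAO charges and the bond orders are of Wiberg's kind, in the IAO basis, at B3LYP-D3(BJ)/def2-SVP. The two bonds to oxygen show a C1-O9 bond order of 0.59 at the transition state and a C3-O9 bond order of 0.65. The two bonds to nitrogen show a C1-N4 bond order of 1.13 and a C3-N4 bond order of 1.45. In terms of progress, C1-O9 stands at 60% of its change in bond order, and C3-O9 stands at 37% of its change in bond order. Over both, the two forming and breaking bonds have made 49% of their change in bond order on average. Regarding the place of the saddle point on the path, the blind forecast that the transition state would be late does not hold: the transition state is central. As for the course of the path itself, the path runs in one stage.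

The charges can be followed from the reactant to the saddle point. The calculation has C1 with a charge of 0.21 e at the reactant end of the path and C1 with a charge of 0.38 e at the transition state. For the carbon that gives up the oxygen it has C3 with a charge of 0.30 e at the reactant end of the path and C3 with a charge of 0.31 e at the transition state. The migrating oxygen appears as O9 with a charge of -0.48 e at the reactant end of the path and O9 with a charge of -0.43 e at the transition state.

Last come the energies, and for them the level is ωB97M-V/def2-TZVP//B3LYP-D3(BJ)/def2-SVP in the gas phase and the energies are given in electronic energy, unless something else is named; a barrier is counted from the minimum at the reactant end of the path. The two ends of the path are separated by a reaction energy of 6.3 kcal/mol in electronic energy between the minima at the two ends of the path at ωB97M-V/def2-TZVP//B3LYP-D3(BJ)/def2-SVP in the gas phase. Two other functionals were applied to the same structures, giving a barrier of 59.3 kcal/mol in electronic energy above the minimum at the reactant end of the path at B3LYP-D3(BJ)/def2-SVP in the gas phase. The second of them gives a barrier of 59.5 kcal/mol in electronic energy above the minimum at the reactant end of the path at M06-2X/def2-TZVP//B3LYP-D3(BJ)/def2-SVP in the gas phase. The answer to the question of height is a barrier of 56.3 kcal/mol in electronic energy above the minimum at the reactant end of the path at ωB97M-V/def2-TZVP//B3LYP-D3(BJ)/def2-SVP in the gas phase. The blind forecast of 42.0 kcal/mol for the barrier in electronic energy above the minimum at the reactant end of the path at ωB97M-V/def2-TZVP//B3LYP-D3(BJ)/def2-SVP in the gas phase lies 14.3 kcal/mol under the calculated value.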